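I start at the reactant end, with both molecules whole and apart, and I write down what is drawn: `C1COC([C:4]#[N+:9][S-:7])O1.C1COC([C:6]#[N:2])O1>>C1COC([c:4]2[n:9][s:7][c:6](C3OCCO3)[n:2]2)O1`.

I read the left side. C4 is bonded to a ring carbon of a five-membered ring with two oxygens, and it carries a triple bond to N9. N9 bears the formal positive charge and its neighbour S7 the formal negative charge. The second molecule has the same kind of ring, and there C6 carries a triple bond to N2.

Now the right side. The product has a central five-membered ring of two carbons, two nitrogens and one sulfur. Going round that new ring I meet C4, N9, S7, C6, N2, and then C4 again. The formal charges on N9 and S7 are gone. The two outer rings keep all their bonds.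

I commit to the bookkeeping. C4-N2 forms. S7-C6 forms. So the two molecules join at both ends of each unit: C4 with N2 on one side, S7 with C6 on the other, and the central ring closes.

As drawn, from left to right, this step is a 1,3-dipolar cycloaddition of a nitrile sulfide to a cyano group.

I fix my terms now. The setting, unless another is named: electronic energy, B3LYP-D3(BJ)/def2-SVP, the gas phase, with a barrier measured from the complex of the two partners. The bond orders are of Wiberg's kind, in the IAO basis and the charges are IAO charges.

I take the two pairs of atoms, C4 with N2 and S7 with C6. How far apart are they near the start of the stretch? 2% of the way along the stretch of the path in which the bonds change, the electronic energy at B3LYP-D3(BJ)/def2-SVP in the gas phase lies 4.8 kcal/mol above the complex of the two partners; C4-N2 measures 2.62 Å (bond order 0.05), S7-C6 measures 2.85 Å (0.09).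

I move on along the path. Where does the transition state lie? The transition state is reached at 35% of the stretch of the path in which the bonds change.

How high does it stand? The calculation gives a barrier that comes to 8.2 kcal/mol above the complex of the two partners, in electronic energy at B3LYP-D3(BJ)/def2-SVP in the gas phase. Right beside it stands a barrier that comes to 10.1 kcal/mol above the complex of the two partners, in electronic energy at ωB97M-V/def2-TZVP//B3LYP-D3(BJ)/def2-SVP in the gas phase.

How far have the two forming bonds come at the transition state? Early or late is judged here by the bond orders: on average the two forming bonds have come 20% of their way at the transition state (early under 40%, late over 60%), which makes it early; the place on the way, in per cent of the stretch, is a second measure.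

The path has a single stage.

I go on along the path. The atoms to look at are again C4 and N2, then S7 and C6. 50% of the way along the stretch of the path in which the bonds change, the electronic energy at B3LYP-D3(BJ)/def2-SVP in the gas phase lies 5.4 kcal/mol above the complex of the two partners; C4-N2 measures 2.00 Å (bond order 0.44), S7-C6 measures 2.38 Å (0.45).

The point at 50% of that stretch is not the path's end: its energy stands 54.7 kcal/mol above the minimum at the product end of the path. The step has a -49.3 kcal/mol reaction energy between the minima at the two ends of the path, in electronic energy at B3LYP-D3(BJ)/def2-SVP in the gas phase.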